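The bonds to be made in `C=C[C:7]#[N+:3][O-:6].COC(=O)[C:5](Br)=[CH2:4]>>C=C[C:7]1=[N:3][O:6][C@:5](Br)(C(=O)OC)[CH2:4]1` are C7-C4 and O6-C5, and as drawn no bond breaks outright. Take the partners one at a time. `C=C[C:7]#[N+:3][O-:6]` is a nitrile oxide with a vinyl group on its carbon: a chain of three atoms, C7, N3 and O6, with a triple bond from C7 to N3, a formal plus on N3 and a formal minus on O6. `[CH2:4]=[C:5](Br)C(=O)OC` is the methyl ester of a bromoacrylic acid: C4 is a bare methylene end, C5 carries both the bromine and the ester group, and a double bond joins the two.

The chain offers its two ends, C7 and O6, and the alkene offers C4 and C5. Which end goes to which? As drawn, the methylene carbon C4 goes to C7, and the substituted carbon C5 goes to O6. That places the oxygen on the carbon with the bromine and the ester group, so C5 ends up with four different groups on it: bromine, the ester carbon, O6 and C4.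

Now walk round the product `C=C[C:7]1=[N:3][O:6][C@:5](Br)(C(=O)OC)[CH2:4]1`: C7, N3, O6, C5, C4 and back to C7, a five-membered ring with one double bond in it, between C7 and N3. Three of the ring atoms come from the nitrile oxide and two from the alkene. The formal charges on N3 and O6 are gone in the product. The vinyl group on C7 is drawn unchanged on both sides, and the bromine and the ester group stay on C5. Every atom of both partners ends up in the one product, a plain addition. In the calculation the ester carbonyl group is s-cis to the reacting C4-C5 double bond in the transition state, and at that saddle point the reacting atoms form a ring of five atoms. How high is that pass?

Each number in a solvent rests on single points at the gas-phase geometries, in electronic energy at B3LYP-D3(BJ)/def2-SVP, and is set against the gas phase; the barrier is counted from the complex of the two partners; up to 0.5 kcal/mol counts as about the same. The calculation finds a barrier of 11.7 kcal/mol in the gas phase. In acetonitrile the conductor-like model lowers the barrier by 0.3 kcal/mol and SMD lowers it by 0.3 kcal/mol: both count as about the same as in the gas phase. In toluene the conductor-like model lowers the barrier by 0.2 kcal/mol and SMD raises it by 0.1 kcal/mol: both count as about the same as in the gas phase. Acetonitrile and toluene leave the barrier about where the other does, 0.1 kcal/mol apart, both in the conductor-like model. Charges are IAO charges. The labelled atoms are C7 and N3 of the nitrile oxide chain, its oxygen O6, the methylene carbon C4 and the carbon C5 that bears the bromine and the ester group; at them C7-C4 and O6-C5 form, C7-N3 drops to a double bond and C4-C5 drops to a single bond. At the transition state the labelled atoms bear about as much charge, signs aside, as at the reactant end of the path. Take 100 steps computed alike whose labelled atoms bear about as much charge, signs aside, at the transition state: acetonitrile in the conductor-like model lowers the barrier in 51 of them, leaves it about the same in 33 and raises it in 16; this step is among the 33 with about the same barrier; in SMD acetonitrile leaves this step's barrier about the same.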